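The reactant `C[C@@:4]1(c2ccccc2F)[CH:9]=[CH:3][CH2:2][S:1]1(=O)=O` is a ring of five atoms. C4 carries a methyl group and an ortho-fluorophenyl group, and it is bonded to S1 and C9. C2 is a plain methylene between S1 and C3. S1 bears two oxygens, and C9 and C3 share the ring's double bond. The step as drawn is `C[C@@:4]1(c2ccccc2F)[CH:9]=[CH:3][CH2:2][S:1]1(=O)=O>>C/[C:4](c1ccccc1F)=[CH:9]/[CH:3]=[CH2:2].O=[S:1]=O`.

As drawn, from left to right, this step is a cheletropic loss of sulfur dioxide from a 3-sulfolene to a diene. C4-S1 and C2-S1 break, C4-C9 and C3-C2 rise to double bonds, and C9-C3 drops to a single bond.

What would one expect from these structures alone? The forecaster reasoned that both bonds to S1 would break in a single concerted stage, with one transition state and no intermediate. The forecaster expected C4-S1 to stretch ahead of C2-S1. A bond to the fully substituted C4 should be the weaker of the two, and radical or cationic character on C4 should gain from the methyl group and from conjugation with the aryl ring.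

For the height of the barrier, the forecaster argued from the unsubstituted parent ring. Substitution at C4 should bring the parent's barrier down, and the fluorine should add only a small effect. The separated diene and sulfur dioxide should lie above the reactant in electronic energy, and the transition state should therefore stand central between the two ends.

The level is B3LYP-D3(BJ)/def2-SVP in the gas phase and the energies are given in electronic energy, unless something else is named; a barrier is counted from the minimum at the reactant end of the path. The bond orders are of Wiberg's kind, in the IAO basis. The bonds to watch along the path are C4-S1 and C2-S1. 3% into the stretch of the path in which the bonds change, the electronic energy at B3LYP-D3(BJ)/def2-SVP in the gas phase stands at 4.2 kcal/mol above the minimum at the reactant end of the path; C4-S1 is 2.01 Å long (bond order 0.60), C2-S1 is 1.85 Å long (0.73).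

Where does the transition state lie? The transition state lies at 54% of the stretch of the path in which the bonds change. The blind forecast that the transition state would be central holds: judged by how far the bond changes have come, the transition state is central.

There the bonds to read are again C4-S1 and C2-S1. 54% into the stretch of the path in which the bonds change, the electronic energy at B3LYP-D3(BJ)/def2-SVP in the gas phase stands at 17.3 kcal/mol above the minimum at the reactant end of the path; C4-S1 is 2.53 Å long (bond order 0.23), C2-S1 is 2.19 Å long (0.41). The point at 54% of that stretch is not the path's end: its energy stands 16.8 kcal/mol above the minimum at the product end of the path. The step has a reaction energy in electronic energy between the minima at the two ends of the path at B3LYP-D3(BJ)/def2-SVP in the gas phase that comes to 0.5 kcal/mol.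

How high is the climb? The calculation finds a barrier in electronic energy above the minimum at the reactant end of the path at B3LYP-D3(BJ)/def2-SVP in the gas phase that comes to 17.3 kcal/mol. Beside it stands a barrier in electronic energy above the minimum at the reactant end of the path at ωB97M-V/def2-TZVP//B3LYP-D3(BJ)/def2-SVP in the gas phase that comes to 31.1 kcal/mol. The blind forecast of 30.0 kcal/mol for the barrier in electronic energy above the minimum at the reactant end of the path at B3LYP-D3(BJ)/def2-SVP in the gas phase lies 12.7 kcal/mol over the calculated value.

Do C4-S1 and C2-S1 change together or one after the other? C4-S1 reaches half of its change at 43% of the stretch of the path in which the bonds change, and C2-S1 reaches half of its change at 55% of that stretch. As to the sequence, the blind forecast that C4-S1 would change before C2-S1 along the path has the numbers leaning its way: they put C4-S1 ahead, though not by enough on every measure for a firm call.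

The forecast that the path would run in one stage holds: along the path the bonds change in one stage. On the same geometries the more reliable ωB97M-V/def2-TZVP gives this step a reaction energy of +10.4 kcal/mol.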